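Let us put the step on the board, colleagues: `C1N(C(CCC1)=O)C(=O)/[CH:5]=[CH:3]/c1ccccc1.[CH:6]1=[CH:8][CH:2]=[CH:7]C1.c1c(NC(=S)Nc2cc(cc(c2)C(F)(F)F)C(F)(F)F)cc(cc1C(F)(F)F)C(F)(F)F>>C1CC(N(CC1)C([C@@H:5]1[C@H:3]([C@H:6]2C[C@@H:7]1[CH:2]=[CH:8]2)c1ccccc1)=O)=O.FC(F)(F)c1cc(cc(c1)C(F)(F)F)NC(Nc1cc(C(F)(F)F)cc(C(F)(F)F)c1)=S`. The forecaster thought at once that the diaryl thiourea would take no covalent part. The forecaster saw the structures, the bonds that change, the method and the questions, but no number. It reasoned that the thiourea would hold the imide carbonyl oxygens through its two nitrogen-hydrogen donors. That contact should drain electron density from the alkene.

Now we follow the forecaster to the lengths. The forecaster reasoned that the imide carbonyl would polarise the alkene. C3 should then be the electrophilic end, and C5 should carry the developing enolate-like charge. The forecaster expected C3-C6 to have formed further than C5-C7 in the transition structure. It argued that the thiourea at the carbonyl would increase this imbalance. The phenyl group on C3 should keep C3-C6 from becoming very short. The forecaster concluded with one length for C3-C6 and a greater one for C5-C7.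

The forecaster then turned to the energy. It reasoned from a simple acrylate adding to the cyclopentadiene. It thought that the phenyl group would cost some energy because its conjugation with the alkene would be lost. The thiourea should give some of that energy back. The forecaster argued that a barrier counted from the bound partners would gain nothing from their association. It concluded with a single figure for the barrier.

We now read the board for ourselves. The reaction is a Diels-Alder reaction of an unsaturated carbonyl compound with a thiourea beside it. As drawn, C3-C6 and C5-C7 are the new bonds. In the product, the methylene carbon of the cyclopentadiene bridges C6 and C7.

The origin of both geometries and energies is the neural network potential OrbMol v2. The potential was built to copy ωB97M-V/def2-TZVPD. Energies and geometries both include a correction from a small network trained on similar steps at the potential's target DFT level. Barriers count from the minimum on the reactant side, as gas-phase electronic energy; in that minimum the molecules form a single complex.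

We begin with the picture of the saddle point, and with the bond at the phenyl-bearing carbon. Here the calculation returns a C3-C6 separation of 2.06 Å at the saddle. The forecast of 2.06 Å for C3-C6 proved right to the printed digit. We move across to the carbon beside the carbonyl group, where the optimised structure shows C5-C7 of length 2.37 Å at the saddle point. The forecast of 2.50 Å for C5-C7 came out 0.13 Å too long. For comparison, we write the product beside it on the board, with a C3-C6 length of 1.57 Å at the end of the path and C5-C7 at 1.57 Å at the product end of the path.

Next we ask how far each bond has changed at the transition state. GFN2-xTB supplied the bond orders, of Wiberg's kind. The new bonds carry a C3-C6 bond order of 0.40 in the transition state and a C5-C7 bond order of 0.22. The alkene of the substrate shows a C5-C3 bond order of 1.38. Around the five-membered ring of the cyclopentadiene we write a C6-C8 bond order of 1.41, a C8-C2 bond order of 1.40 and a C2-C7 bond order of 1.49.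

That leaves the energies on the board. For the step as a whole, we note a -17.8 kcal/mol reaction energy from start to end of the path, where the products lie together as one complex. And how high is the saddle point? The calculation places it at a barrier of 19.1 kcal/mol. The blind forecast of 17.0 kcal/mol for the barrier proved 2.1 kcal/mol too low. The barrier starts from one conformer and arrangement of the partners, and a lower one may exist. A hydrogen bond that is not drawn joins a hydrogen on nitrogen of the diaryl thiourea to a carbonyl oxygen (two bonds from C5) at all three points. The drawing leaves out a hydrogen bond from another hydrogen on nitrogen of the diaryl thiourea to a carbonyl oxygen (two bonds from C5), present at all three points. The carbonyl group on the alkene lies under the diene (endo), and the other approach is not told here.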